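The molecule is `c1n(ncc1-c1c2nc([nH]c2c(cc1)OC)[NH:7][C:10]([N:9]1[CH2:6][CH2:2][C:4]([CH3:8])([OH:1])[CH2:3][CH2:5]1)=O)C`. At one end, a methoxy group sits on the benzene ring of a benzimidazole, and the same benzene ring carries a methylpyrazole. From the imidazole carbon between the ring nitrogens, N7 leads to the carbonyl carbon C10, and C10 is bonded to N9 of a saturated ring. That ring holds the moving part, the chain C6-C2-C4-C3-C5-N9, and its far carbon C4 bears the hydroxyl oxygen O1 and the methyl carbon C8. The step is a piperidine ring moving out of its chair. In the chair, C8 on C4 is equatorial and O1 on C4 is axial, and the path starts from this chair, which need not be the lower one. A chair stands at the start and a twist-boat at the end. Both geometries and energies stem from OrbMol v2, which is a neural network potential.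

The forecaster took the usual cost of leaving a saturated chair as the baseline: a half-chair-like crest with several eclipsed bonds, then a shallow twist-boat basin. Because N9 was a urea nitrogen flattened by the carbonyl at C10, the torsions around it seemed already partly relaxed, and the ring was judged somewhat softer than an all-carbon ring, which argued for a slightly lower barrier and end energy. The strain of C5 and C6 held near the urea plane, against the carbonyl oxygen and the amino side, was taken to persist throughout the motion. The fully substituted C4 was thought to add gauche contacts as the ring torsions passed through eclipsing, pushing the barrier up a little, especially with the crest near C4. In the twist-boat O1 and C8 were seen as roughly isoclinal, which promised little release of axial contacts and some new strain for the methyl, while the hydroxyl looked unable to reach the urea oxygen in the gas phase and the distant benzimidazole played no part. The forecast therefore settled on a barrier slightly below the all-carbon value, with the twist-boat lying some way above the chair.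

The scale is gas-phase electronic energy, from the starting form, except where stated. The path crosses a barrier of 4.4 kcal/mol in electronic energy. A single initial conformer lies behind the barrier. The same crest carries a free energy barrier of 5.6 kcal/mol at 298 K (Grimme's treatment of low modes). The second minimum sits 1.6 kcal/mol above the first in electronic energy, and the free energy of the step at 298 K comes to 2.7 kcal/mol. Geometric readings follow the path. In the chair the sum of the three bond angles at N9 is about 355°, at the saddle point 359°, in the twist-boat about 355°. The ring's puckering amplitude reads 0.60 Å in the transition state, against 0.54 Å in the chair and 0.75 Å in the twist-boat. At the transition state the twist about C10-N9 (zero when flat) comes to about 5°. The potential was trained to match ωB97M-V with def2-TZVPD. The forecast can now be scored. For the barrier in electronic energy the guess stood at 9.5 kcal/mol, 5.1 kcal/mol too high. The guess for the end minus the start in electronic energy, 4.6 kcal/mol, proved 3.0 kcal/mol too high. Other ways out of this chair, and the other chair, were not computed.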